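Two bonds have to be made and one broken in `[CH:3]#[CH:2].CC(C)C[S:4][OH:8]>>CC(C)C[S@@:4]([CH:2]=[CH2:3])=[O:8]`: C3-H8 and C2-S4 form, and O8-H8 breaks. As drawn, from left to right, this step is a syn addition of a sulfenic acid to an alkyne over five centres, giving the vinyl sulfoxide. The alkyne `[CH:3]#[CH:2]` is acetylene itself: C2 and C3 share a triple bond, and each carbon bears a single hydrogen. The sulfenic acid `CC(C)C[S:4][OH:8]` has S4 carrying an isobutyl group and O8, and O8 carrying H8, its one hydrogen on oxygen. In the product `[CH2:3]=[CH:2][S@@:4](=[O:8])CC(C)C`, C3-C2 is a double bond, C3 bears the former H8 beside its original hydrogen, and C2 bears S4 and its own hydrogen. S4 now carries the isobutyl group, C2 and O8, and the sulfur-oxygen bond, drawn single in the acid, is drawn double. The product's sulfur is a stereocentre, with its configuration given in the drawing. In this class two molecules meet at the saddle point; its barriers here are measured from the separated molecules, at B3LYP-D3(BJ)/def2-SVP, on that level's own geometries and harmonic frequencies, each gas ideal at 1 atm, 298.15 K. The Gibbs free energy of activation is the electronic barrier plus the changes in zero-point energy and thermal enthalpy, plus the entropy term, which is minus the temperature times the change in entropy. A correction of +9.0 kcal/mol leads from this step's barrier of 7.6 kcal/mol in electronic energy to 16.6 kcal/mol in free energy. +11.0 kcal/mol is the entropy term by itself: where two molecules moved and turned freely, one unit does so at the saddle point, and the rest has become vibration. 338 steps counted for the class: a median correction of +10.7 kcal/mol, four in five between +9.4 kcal/mol and +12.2 kcal/mol; this step's correction lies under that range. The electronic barrier of a further step, raised by 10.7 kcal/mol, estimates the barrier in free energy; the margin, 1.5 kcal/mol, was enough for at least four in five counted steps. On this step the rule predicts 18.3 kcal/mol, the calculation finds 16.6 kcal/mol, 1.7 kcal/mol away, outside the margin.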